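`C[C:6](=[CH2:8])[N-:2][N+:1]#[C:7]c1ccccc1F>>C[C:6]1=[N:2][N:1]=[C:7](c2ccccc2F)[CH2:8]1`

`C[C:6](=[CH2:8])[N-:2][N+:1]#[C:7]c1cccc(F)c1>>C[C:6]1=[N:2][N:1]=[C:7](c2cccc(F)c2)[CH2:8]1`

The two reactions drawn here belong to one class: read from left to right, each is a 1,5-electrocyclisation of an N-vinyl nitrile imine.

Same in both the 2-fluorophenyl member and the 3-fluorophenyl member: the open chain C8, C6, N2, N1, C7. C8 is a methylene end, double-bonded to C6. C6 also carries a methyl group and is bonded to N2. N2 has the formal negative charge and a single bond to N1, which has the formal positive charge and a triple bond to C7. C7 carries the fluorophenyl ring. The two ends of the chain join: C7-C8 forms, and no bond breaks as drawn. In the drawn structures, C6-C8 drops to a single bond, N2-C6 rises to a double bond, and C7-N1, drawn triple, ends up double. One thing differs: the place of the fluorine on the phenyl ring. That ring is bonded to C7, an atom that gains a bond. In the 2-fluorophenyl member the fluorine stands one ring bond from the carbon attached to C7; in the 3-fluorophenyl member it stands two ring bonds from that carbon. Each product is a neutral five-membered ring of C6, N2, N1, C7 and C8, with C8 as its methylene and the fluorophenyl ring on C7.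

A gap is called only where it is larger than 1.0 kcal/mol; the two barriers have the same kind of zero: the reactant at its lowest located minimum; the geometries come from B3LYP-D3(BJ)/def2-SVP for both levels; every barrier below is an electronic energy in the gas phase. The 2-fluorophenyl member's barrier stands at 19.7 kcal/mol and the 3-fluorophenyl member's at 18.5 kcal/mol at M06-2X/def2-TZVP, a gap of 1.2 kcal/mol with the 3-fluorophenyl member as the lower. At ωB97M-V/def2-TZVP the calculation gives 14.5 kcal/mol for the 2-fluorophenyl member and 13.5 kcal/mol for the 3-fluorophenyl member: 1.0 kcal/mol apart, and so too close to call. Between M06-2X/def2-TZVP and ωB97M-V/def2-TZVP the two barriers move by -5.2 kcal/mol (the 2-fluorophenyl member) and -5.0 kcal/mol (the 3-fluorophenyl member); the gap, the 3-fluorophenyl member's barrier less the 2-fluorophenyl member's, goes from -1.2 kcal/mol to -1.0 kcal/mol: a move of 0.2 kcal/mol. With 86 pairs of 59 reactions of this class counted, the same change of level moves a barrier by 4.9 kcal/mol in the median and a pair's gap by 0.1 kcal/mol, sizes without sign; eight of ten gaps move by 0.3 kcal/mol or less; where the gap is called at M06-2X/def2-TZVP, in 25 pairs, the order holds at ωB97M-V/def2-TZVP in 18, turns in none and is too close to call in 7; this pair is one of those counted. Should a further pair of this class come up, take the gap at M06-2X/def2-TZVP as the estimate of the gap at ωB97M-V/def2-TZVP, usually to within 0.3 kcal/mol; against a gap's 0.1 kcal/mol, a barrier's own median move is 4.9 kcal/mol: twice as much or more; these numbers leave aside how near either level comes to the truth. Worked on this pair: a move of 0.2 kcal/mol, within the allowance of 0.3 kcal/mol; and the order that is called at M06-2X/def2-TZVP cannot be called at ωB97M-V/def2-TZVP.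

How often such an estimate holds was counted on some computed cases of the class; for further cases it may hold less often.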